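Start with the dipole, `C/[N:2]=[N+:3](\C)[N-:5]C(=O)C(F)(F)F`, which has three nitrogens in a row. N2 at one end carries a methyl group, and N2-N3 is drawn as a double bond. N3 in the middle carries a second methyl group and the formal positive charge. N5 at the other end carries the formal negative charge and a trifluoroacetyl group, attached through its carbonyl carbon. The partner, `COC(=O)C[C:4]#[CH:6]`, is a methyl ester with a terminal alkyne at the far end of its chain. C6 bears a hydrogen, and C4 bears the methylene group that links the alkyne to the ester.

The two molecules join at both ends of the dipole. N2-C4 forms at the substituted alkyne carbon, and N5-C6 forms at the carbon that bears the hydrogen. In the same step N2-N3 drops to a single bond and C4-C6 drops to a double bond. No bond breaks outright.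

The product is `COC(=O)C[C:4]1=[CH:6][N:5](C(=O)C(F)(F)F)[N:3](C)[N:2]1C`. What is new in it is a ring of five atoms, three nitrogens in a row and two carbons. The formal charges on N3 and N5 are gone, and each of the three nitrogens now has three single bonds.

For this reaction's class there is a card (a summary in numbers, counted over reactions of one class), made from 46 reactions that we computed ourselves; as drawn, each is a 1,3-dipolar cycloaddition of an azimine to an alkyne; these reactions all pair an azimine that bears methyl groups on its middle nitrogen and one end nitrogen and a group on the other, with a terminal alkyne; the card takes, of each reaction, the path that bonds the substituted carbon of the alkyne to the methyl-bearing end nitrogen of the dipole; in all they have 15 to 19 non-hydrogen atoms. Electronic energies throughout, at ωB97M-V/def2-TZVP//B3LYP-D3(BJ)/def2-SVP in the gas phase; barriers are measured from the separated molecules. On the card the middle eight tenths of the barriers run from 10.8 kcal/mol to 17.9 kcal/mol, around a median of 13.3 kcal/mol. Estimating each member by the median of all the others gives a mean absolute error of 2.4 kcal/mol, and 48% of the members come out within two kcal/mol. Without this reaction in the count the card's median, its estimate, is 13.3 kcal/mol. The barrier that the calculation finds for this reaction is 11.2 kcal/mol. That lies inside the span of the card's middle eight tenths. The estimate missed by 2.1 kcal/mol, too high; that is about as large as the card's mean error of 2.4 kcal/mol. At the saddle point, N2-C4: between 2.08 Å and 2.27 Å in eight of ten of the card's reactions, 2.14 Å by the card's estimate, 2.07 Å in the calculation; N5-C6: between 2.05 Å and 2.25 Å in eight of ten of the card's reactions, 2.16 Å by the card's estimate, 2.13 Å in the calculation. In the calculation N5-C6 is the longer of the two forming bonds; the estimate has them equally long to within 0.03 Å.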